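`O=[C:5]1[O:3][C@@H:9]2[CH:6]=[CH:11][C@@:4]1(F)[CH:8]=[CH:7]2>>O=[C:5]=[O:3].F[c:4]1[cH:11][cH:6][cH:9][cH:7][cH:8]1`

`O=[C:5]1[O:3][C@@H:9]2[CH:6]=[CH:11][C@@:4]1(F)[CH:8]=[C:7]2c1ncco1>>O=[C:5]=[O:3].F[c:4]1[cH:11][cH:6][cH:9][c:7](-c2ncco2)[cH:8]1`

As drawn, from left to right, either reaction is a retro-Diels-Alder loss of carbon dioxide from the bicyclic adduct of a 2-pyrone and an alkyne.

One position separates the two structures: C7 carries a hydrogen atom in the hydrogen member and an oxazol-2-yl group in the oxazol-2-yl member, attached through the ring carbon between the oxazole nitrogen and oxygen. The rest of the two reactants is drawn alike. Each reactant is a bicycle with C4 and C9 as bridgeheads, joined by three bridges of two atoms each: the lactone unit of C5 and O3, the alkene of C6 and C11, and the alkene of C7 and C8. C4 bears the fluorine atom and C9 a hydrogen atom, while C5 is the carbonyl carbon of the lactone. In both members the bonds C4-C5 and C9-O3 break, and no new bond between separate atoms forms as drawn. O3-C5 gains double-bond character. The changed group stands on neither of the atoms that lose a bond: C7 is bonded directly to C9, which gives up O3, and it reaches C4 through C8. The lactone bridge departs as carbon dioxide, made of C5, O3 and the carbonyl oxygen. The ring of C4, C11, C6, C9, C7 and C8 remains as a benzene ring: fluorobenzene from the hydrogen member, and from the oxazol-2-yl member a fluorobenzene with the oxazol-2-yl group on C7, with C8 lying between the two substituted ring carbons.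

One set of geometries, from B3LYP-D3(BJ)/def2-SVP, serves both kinds of energy, and the harmonic frequencies come from there too; the level and the medium stay the same throughout: B3LYP-D3(BJ)/def2-SVP, in the gas phase; a gap is called only where it is larger than 1.0 kcal/mol; the two barriers have the same kind of zero: the reactant at its lowest located minimum; for the free energies every molecule counts as an ideal gas at 1 atm and 298.15 K.

In electronic energy, the hydrogen member has a barrier of 13.1 kcal/mol and the oxazol-2-yl member one of 14.2 kcal/mol, a gap of 1.1 kcal/mol with the hydrogen member as the lower.

The hydrogen member comes to a barrier of 11.4 kcal/mol in free energy, the oxazol-2-yl member to one of 12.3 kcal/mol: 0.9 kcal/mol apart, and so too close to call.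

The hydrogen member's barrier moves by -1.7 kcal/mol from electronic energy to free energy, the oxazol-2-yl member's by -1.9 kcal/mol; the oxazol-2-yl member's barrier less the hydrogen member's makes a gap of +1.1 kcal/mol before the change and of +0.9 kcal/mol after, a move of 0.2 kcal/mol.

Over 329 counted pairs, made of 247 reactions of this class, barriers move by 1.9 kcal/mol in the median, gaps by 0.2 kcal/mol, each taken without its sign; in eight of ten pairs the gap moves by 0.4 kcal/mol at most; where the gap is called in electronic energy, in 129 pairs, the order holds in free energy in 103, turns in none and is too close to call in 26; this pair is among those counted.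

Should a further pair of this class come up, what the gap is in electronic energy serves as the estimate in free energy, and eight of ten stay within 0.4 kcal/mol of that; against a gap's 0.2 kcal/mol, a barrier's own median move is 1.9 kcal/mol: twice as much or more; these numbers are on the change of the kind of energy alone, not on how true the harmonic treatment is.

This pair's gap moves by 0.2 kcal/mol, within the allowance of 0.4 kcal/mol; the hydrogen member has the lower barrier in electronic energy; in free energy the two are too close to call.

How often such an estimate holds was counted on some computed cases of the class; for further cases it may hold less often.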